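The forecaster thought first of the dipole in `c1ccc(C/[CH:5]=[S+:6]/[O-:8])cc1.FC(F)(F)[C:4]#[C:3]C(F)(F)F>>FC(F)(F)[C:4]1=[C:3](C(F)(F)F)[O:8][S:6][C@H:5]1Cc1ccccc1`: a chain of carbon, sulfur and oxygen whose two ends should carry the frontier electron density. It reasoned that the alkyne with its two trifluoromethyl groups should be strongly electron-poor, and it pictured the filled orbital of the dipole pushing into the empty orbital of the alkyne.

What exactly is drawn? The step drawn here, read from left to right, is a 1,3-dipolar cycloaddition of a sulfine (a thiocarbonyl oxide) to an alkyne. Partner A is `[O-:8]/[S+:6]=[CH:5]/Cc1ccccc1`, which bears C5, S6 and O8, and partner B is `FC(F)(F)[C:4]#[C:3]C(F)(F)F`, which bears C3 and C4. C5 carries the benzyl group, S6 is bonded to both C5 and O8, and C3 and C4 each carry a trifluoromethyl group. Two bonds must form, C5-C4 and O8-C3, and they close a five-membered ring of C3, C4, C5, S6 and O8. The triple bond C4-C3 drops to a double bond, and C5-S6 drops to a single bond. In the product, O8 is bonded to C3 and to S6, C5 is bonded to C4 and to S6, and the double bond C4-C3 stays inside the ring.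

How high should the climb be? The forecaster judged sulfines to be moderately reactive dipoles. It reasoned that the electron-poor alkyne should narrow the gap between the interacting orbitals, and it concluded that these two points should fix a figure for the climb from the complex of the two molecules.

What should the transition state look like? The forecaster argued that the step should be strongly exothermic, since the alkyne would trade a pi bond for two new sigma bonds. It concluded that the transition state should resemble the reactants and be early, with long forming bonds.

And the two forming bonds, how should they compare? The forecaster pictured C5 as the softer, carbanion-like end of the dipole. It pictured O8 as a hard end held tightly on sulfur. It reasoned that both alkyne carbons should be equally electrophilic, and it concluded that the dipole alone should decide between the two distances. The forecaster expected C5-C4 to be the shorter distance at the transition state, with O8-C3 expected to be the longer one.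

Now to the calculation, and to how the path is built. Along the path the bonds change in one stage. The saddle point carries a single imaginary frequency of 331i cm-1.

Where do the forming bonds stand at that saddle point? The optimised structure has C5-C4 at 2.37 Å at the transition state. The forecast of 2.20 Å for C5-C4 is 0.17 Å shorter than the calculated value. For the carbon-oxygen bond the same structure has O8-C3 at 2.00 Å. The forecast of 2.50 Å for O8-C3 is 0.50 Å longer than the calculated value. The forecast that C5-C4 would be the shorter of the two distances does not hold. The closed ring has C5-C4 at 1.52 Å at the product end of the path and O8-C3 at 1.34 Å.

How far have the bonds changed by then? Charges are IAO charges and bond orders are Wiberg bond orders in the IAO basis, at B3LYP-D3(BJ)/def2-SVP. The saddle point has a C5-C4 bond order of 0.27 at the transition state and an O8-C3 bond order of 0.35. Of the bonds already in place, it has a C5-S6 bond order of 1.41, a C4-C3 bond order of 2.41 and an O8-S6 bond order of 1.14. C5-C4 has made 26% of its change in bond order, and O8-C3 has made 30% of its change in bond order. At the transition state, O8-C3 and C5-C4 are about equally far along. On average the two forming bonds stand at 28% of their change in bond order at the transition state. The blind forecast that the transition state would be early holds: the saddle point is early.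

Which way does charge move between the two molecules? Partner A has given up 0.13 e of charge at the transition state, and partner B has taken up 0.13 e of charge at the transition state. Atom by atom, the path opens with -0.36 e on C5 at the reactant end of the path and comes to -0.25 e on C5 at the transition state. The oxygen starts with -0.79 e on O8 at the reactant end of the path and arrives at -0.66 e on O8 at the transition state. On the alkyne the path opens with -0.07 e on C4 at the reactant end of the path and comes to -0.15 e on C4 at the transition state. Its other carbon starts with -0.01 e on C3 at the reactant end of the path and arrives at 0.03 e on C3 at the transition state.

How do the frontier orbitals face each other? They include the HOMO of partner A at -6.7 eV at B3LYP-D3(BJ)/def2-SVP and the LUMO of partner B at -1.3 eV at B3LYP-D3(BJ)/def2-SVP. The gap from the HOMO of partner B to the LUMO of partner A at B3LYP-D3(BJ)/def2-SVP, 7.5 eV, is larger than the gap from the HOMO of partner A to the LUMO of partner B at B3LYP-D3(BJ)/def2-SVP, 5.4 eV.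

What does it cost to bring each molecule into its transition-state shape? For the energies, barriers are counted from the complex of the two partners; unless something else is named they are given in electronic energy, in the gas phase, at ωB97M-V/def2-TZVP//B3LYP-D3(BJ)/def2-SVP. The electronic distortion energy of partner A at B3LYP-D3(BJ)/def2-SVP in the gas phase, 9.1 kcal/mol, is smaller than that of partner B, 12.4 kcal/mol. Set against these costs is an electronic interaction energy of -19.4 kcal/mol between the two distorted partners at the transition state at B3LYP-D3(BJ)/def2-SVP in the gas phase.

How much energy separates the two ends of the path? The calculation finds a -55.6 kcal/mol reaction energy in electronic energy between the minima at the two ends of the path at ωB97M-V/def2-TZVP//B3LYP-D3(BJ)/def2-SVP in the gas phase.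

And how high is the climb from the complex to the saddle point? Keeping the structures of the saddle point and of the minima on both sides as B3LYP-D3(BJ)/def2-SVP gave them, the barrier in electronic energy above the complex of the two partners in the gas phase is 11.0 kcal/mol at B3LYP-D3(BJ)/def2-SVP, 13.8 kcal/mol at B3LYP/6-31G(d), 11.4 kcal/mol at B3LYP-D3(BJ)/6-31G(d), 13.5 kcal/mol at M06-2X/6-31G(d) and 17.8 kcal/mol at ωB97M-V/def2-TZVP. The blind forecast of 15.0 kcal/mol for the barrier in electronic energy above the complex of the two partners at ωB97M-V/def2-TZVP//B3LYP-D3(BJ)/def2-SVP in the gas phase lies 2.8 kcal/mol under the calculated value.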